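Look at the drawing before anything else: `[CH:4](=[CH:7]\C(=O)c1sccc1)/C=C/c1ccc(N(C)C)cc1.[CH:8]1[CH:9]=[CH:3]C[CH:1]=1.N(C(=S)Nc1cc(cc(c1)C(F)(F)F)C(F)(F)F)c1cc(C(F)(F)F)cc(C(F)(F)F)c1>>[C@@H:4]1(/C=C/c2ccc(N(C)C)cc2)[C@@H:1]2C[C@H:3]([C@H:7]1C(c1cccs1)=O)[CH:9]=[CH:8]2.c1(cc(C(F)(F)F)cc(C(F)(F)F)c1)NC(Nc1cc(cc(c1)C(F)(F)F)C(F)(F)F)=S`. As drawn, the step is a Diels-Alder reaction of an unsaturated carbonyl compound with a thiourea beside it.

The substrate has a dimethylamino group on a benzene ring at one end and a thiophene ketone at the other, with two carbon-carbon double bonds in the chain between them. The double bond next to the ketone is C4-C7, and C7 is the carbon joined to the carbonyl group. The cyclopentadiene brings its four alkene carbons, C1, C8, C9 and C3. The diaryl thiourea is drawn the same on both sides of the arrow. Reading the two sides against each other, C4-C1 and C7-C3 form. C4-C7, C1-C8 and C9-C3 drop to single bonds, and C8-C9 becomes double.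

The forecaster saw the drawings, the bonds that change, the method and what was asked, and no number. The forecaster reasoned that the thiourea would sit on the carbonyl oxygen and make the ketone a stronger acceptor. It reasoned that C4 would be the electrophilic end of the alkene because it stood beta to the carbonyl. The forecaster expected C4-C1 to be short at the saddle point. It expected C7-C3 to stand considerably longer. The forecaster thought that the dimethylaminophenyl group would weaken the acceptor. It assumed that part of the conjugation would be lost at the transition state. It thought that the reactive diene and the thiourea should lower the barrier. From these competing effects the forecaster judged the height of the barrier.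

Both energies and geometries were computed with OrbMol v2 (a neural network potential). The potential mimics ωB97M-V/def2-TZVPD. A small network trained on related steps at the potential's target DFT level corrected geometries and energies alike. Gas-phase electronic energy is meant, counted from the minimum on the reactant side; at the reactant end the molecules lie together as a single complex.

For the height of this step, the calculation finds a 21.0 kcal/mol barrier. The blind forecast of 19.0 kcal/mol for the barrier lies 2.0 kcal/mol under the calculated value. The step comes with an energy of reaction of -13.1 kcal/mol from the first minimum to the last, the products lying together as one complex. A single arrangement and conformer of the partners was followed, and a lower one may exist.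

On to the transition state itself. GFN2-xTB gave the Wiberg bond orders. The alkene of the substrate shows a C4-C7 bond order of 1.33 at the saddle point. The ring of the cyclopentadiene carries a C1-C8 bond order of 1.40, a C8-C9 bond order of 1.40 and a C9-C3 bond order of 1.49.

Now the new bonds, one at a time. The optimised structure has a C4-C1 bond order of 0.41 and C4-C1 at 2.05 Å at the transition state. The forecast of 2.10 Å for C4-C1 is 0.05 Å longer than the calculated value. The formed bond appears as C4-C1 at 1.57 Å in the path's last minimum.

The other formed bond appears as C7-C3 at 1.58 Å at the product end. Its computed transition state has a C7-C3 bond order of 0.23 in the transition state and C7-C3 at 2.34 Å at the transition state. The forecast of 2.65 Å for C7-C3 is 0.31 Å longer than the calculated value. A hydrogen bond that is not drawn joins a hydrogen on nitrogen of the diaryl thiourea to a carbonyl oxygen at all three points. The carbonyl group on the alkene lies under the diene (endo), and the other approach is not told here.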